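Start with what can be read off the drawing: `C/[N:3]=[C:6](\C1CCC1)[N:5]=[N+:4]=[N-:9]>>C[n:3]1[c:6](C2CCC2)[n:5][n:4][n:9]1`.

The forecaster reasoned that the lone pair on N3 would attack the terminal azide nitrogen N9.

As drawn, from left to right, this step is an azide-tetrazole ring closure.

What does the drawing itself settle? N3 carries the methyl group and is double-bonded to C6. C6 carries the cyclobutyl group, and N5 links C6 to the azide chain that ends in N9. One bond forms, N3-N9, and nothing is drawn as breaking. The product holds a five-membered ring of four nitrogens and one carbon.

What has to be known beyond that? Three things: how high the climb is, how long the new bond is at the transition state, and where on the path the transition state lies.

The forecaster reasoned that the lone pair would be directed toward the azide arm and that no prior isomerization would be needed. It assumed that the chain would have to coil about C6-N5 and that this cost would count toward the barrier. It reasoned that bending the azide would add to the barrier as well. From those two costs the forecaster guessed a height for the climb. The forecaster pictured the azide only partly bent at the transition state. It expected the new bond to be still long there because the ring would still be pyramidalizing, a mistaken premise, since the aromatic tetrazole ring that forms is planar. The forecaster judged that the closure would be appreciably exothermic. It concluded that the transition state should sit in the middle of the path and should not be late.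

Any height needs a zero and a method. Barriers are counted from the reactant at its lowest located minimum; unless something else is named they are given in electronic energy, in the gas phase, at ωB97M-V/def2-TZVP//B3LYP-D3(BJ)/def2-SVP.

How high, then, is the climb? The calculation gives a 13.7 kcal/mol barrier in electronic energy above the reactant at its lowest located minimum at ωB97M-V/def2-TZVP//B3LYP-D3(BJ)/def2-SVP in the gas phase. The blind forecast of 16.0 kcal/mol for the barrier in electronic energy above the reactant at its lowest located minimum at ωB97M-V/def2-TZVP//B3LYP-D3(BJ)/def2-SVP in the gas phase came out 2.3 kcal/mol too high.

And the step as a whole? It comes with a reaction energy in electronic energy between the separate, relaxed molecules of the two sides at ωB97M-V/def2-TZVP//B3LYP-D3(BJ)/def2-SVP in the gas phase that comes to -23.7 kcal/mol.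

Is anything met between the two ends? The path has a single stage, and its transition state carries a single imaginary frequency of 281i cm-1.

For the new bond, the scale comes first: the path ends with an N3-N9 distance of 1.35 Å at the product end of the path. Where does the bond stand at the transition state? The optimised structure has an N3-N9 distance of 2.18 Å at the transition state. The forecast of 2.05 Å for N3-N9 came out 0.13 Å too short, which counts as a hit.

A distance says where two atoms are; it leaves open what the bonds have done. Two more quantities need a definition. Charges are IAO charges and bond orders are Wiberg bond orders in the IAO basis, at B3LYP-D3(BJ)/def2-SVP.

Has either reacting atom changed its charge on the way in? The calculation sets N3 with a charge of -0.32 e at the reactant end of the path beside N3 with a charge of -0.25 e at the transition state. For the other end of the new bond it sets N9 with a charge of -0.14 e at the reactant end of the path beside N9 with a charge of -0.08 e at the transition state.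

How far have the bonds come? N3-N9 has made 24% of its change in bond order. The geometry holds N3-N9 with a bond order of 0.33. The chain around it has N3-C6 with a bond order of 1.75, C6-N5 with a bond order of 1.09 and N4-N9 with a bond order of 2.20.

Where on the path, then, does the transition state lie? The blind forecast that the transition state would be central does not hold: the saddle point is early.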